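Which way round does the aldehyde add to the bromofuran, and does the calculation single out one path?

Here is a sharper version of your question: can any one of the four paths open to these two molecules be named from its barrier alone?

Start with the two molecules. The ring is `Br[c:7]1[cH:3][cH:6]o[cH:2]1`. C7 carries the bromine, C2 and C6 are the two carbons bonded to the ring oxygen, C2 is joined to C7, and C3 stands between C7 and C6. The aldehyde is `c1coc([CH:4]=[O:1])n1`, with C4 doubly bonded to O1 and attached to a five-membered ring that holds one nitrogen and one oxygen.

One path is drawn here: `Br[c:7]1[cH:3][cH:6]o[cH:2]1.c1coc([CH:4]=[O:1])n1>>Br[C:7]1=[CH:3][C@H:6]2O[C@@H:2]1[O:1][C@@H:4]2c1ncco1`. C6-C4 forms and C2-O1 forms, and C4-O1 drops to a single bond. Inside the old ring, C3-C7 rises to a double bond, and C6-C3 and C7-C2 drop to single bonds. This orientation goes by the name para. The meta orientation joins the ring carbons the other way round: C2-C4 forms and C6-O1 forms. Each orientation comes in an exo and an endo form, with the same bonds made and products that differ in their stereochemistry. The exo para path ends at `BrC1=C[C@H]2O[C@@H]1O[C@@H]2c1ncco1`, the endo para path at `BrC1=C[C@H]2O[C@@H]1O[C@H]2c1ncco1`, the exo meta path at `BrC1=C[C@H]2O[C@@H]1[C@H](c1ncco1)O2` and the endo meta path at `BrC1=C[C@@H]2O[C@H](c3ncco3)[C@H]1O2`. On all four paths the reacting atoms form a ring of six atoms at the transition state.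

That leaves three things open. How far have the two new bonds come on each path? What barrier does each path have? And what can be said when the four are set side by side?

For the first of these we need a measure: bond orders are Wiberg bond orders in the IAO basis, at B3LYP-D3(BJ)/def2-SVP. Begin with exo para. C6-C4 stands at 60% of its change in bond order at the transition state of the exo para path, and C2-O1 stands at 47% of its change in bond order. That structure also has a synchronicity of 0.88 at the transition state of the exo para path.

Now turn to endo para, which makes the same two bonds. C6-C4 stands at 59% of its change in bond order at the transition state of the endo para path, and C2-O1 stands at 48% of its change in bond order. For this structure the calculation finds a synchronicity of 0.89 at the transition state of the endo para path.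

The meta pair makes C2-C4 and C6-O1. C2-C4 stands at 63% of its change in bond order at the transition state of the exo meta path, and C6-O1 stands at 44% of its change in bond order. The optimised structure has a synchronicity of 0.82 at the transition state of the exo meta path.

Endo meta is the remaining structure. C2-C4 stands at 61% of its change in bond order at the transition state of the endo meta path, and C6-O1 stands at 45% of its change in bond order. Its computed value is a synchronicity of 0.85 at the transition state of the endo meta path.

Next come the energies, and one convention covers them: here the level is ωB97M-V/def2-TZVP//B3LYP-D3(BJ)/def2-SVP in the gas phase, energies are told in electronic energy and a barrier is measured from the separated molecules, save where something else is named. For the para orientation the exo form has a barrier of 22.5 kcal/mol in electronic energy above the separated molecules at ωB97M-V/def2-TZVP//B3LYP-D3(BJ)/def2-SVP in the gas phase on the exo para path. Its endo counterpart shows a barrier of 21.7 kcal/mol in electronic energy above the separated molecules at ωB97M-V/def2-TZVP//B3LYP-D3(BJ)/def2-SVP in the gas phase on the endo para path. Turning to meta, the exo form has a barrier of 21.2 kcal/mol in electronic energy above the separated molecules at ωB97M-V/def2-TZVP//B3LYP-D3(BJ)/def2-SVP in the gas phase on the exo meta path. The endo form comes to a barrier of 20.4 kcal/mol in electronic energy above the separated molecules at ωB97M-V/def2-TZVP//B3LYP-D3(BJ)/def2-SVP in the gas phase on the endo meta path.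

Now set the two meta paths side by side. The barrier in electronic energy above the separated molecules at ωB97M-V/def2-TZVP//B3LYP-D3(BJ)/def2-SVP in the gas phase of the exo meta path and that of the endo meta path lie 0.8 kcal/mol apart, which counts as about the same. The endo meta path and the exo meta path lie too close to name a winner. Across all four paths there is a range of 2.1 kcal/mol between the lowest and the highest value of the barrier in electronic energy above the separated molecules at ωB97M-V/def2-TZVP//B3LYP-D3(BJ)/def2-SVP in the gas phase in the series.

The other pairs need a look as well. Between the two endo paths, the barrier in electronic energy above the separated molecules at ωB97M-V/def2-TZVP//B3LYP-D3(BJ)/def2-SVP in the gas phase on the endo meta path, 20.4 kcal/mol, is lower than that on the endo para path, 21.7 kcal/mol. Between the two exo paths, the barrier in electronic energy above the separated molecules at ωB97M-V/def2-TZVP//B3LYP-D3(BJ)/def2-SVP in the gas phase on the exo para path, 22.5 kcal/mol, is higher than that on the exo meta path, 21.2 kcal/mol. For the remaining pair, the barrier in electronic energy above the separated molecules at ωB97M-V/def2-TZVP//B3LYP-D3(BJ)/def2-SVP in the gas phase on the endo para path, 21.7 kcal/mol, and that on the exo meta path, 21.2 kcal/mol, are about the same.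

What about the transition states themselves? The transition state is central in all four paths. Going back to the two new bonds, at the transition state of the exo meta path, C6-O1 is less advanced than C2-C4.

One question remains: how do the products compare with the separated starting molecules? In rising order of the reaction energy in electronic energy between the separate, relaxed molecules of the two sides at ωB97M-V/def2-TZVP//B3LYP-D3(BJ)/def2-SVP in the gas phase: the endo meta path, -1.1 kcal/mol, and the endo para path, -0.6 kcal/mol, and the exo meta path, -0.5 kcal/mol, and the exo para path, -0.4 kcal/mol, about the same.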